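In `COc1ccccc1[C:1]1=[CH:2][CH2:7][O:8][S@@:4](=O)[CH2:9]1>>COc1ccccc1[C:1]([CH:2]=[CH2:7])=[CH2:9].O=[S:4]=[O:8]` two bonds have to be broken, C9-S4 and C7-O8, and the bonds to be made are double bonds between atoms already joined. As drawn, from left to right, this step is a retro-hetero-Diels-Alder loss of sulfur dioxide from a sultine to a diene.

The reactant is a six-membered ring of four carbons, one oxygen and one sulfur, linked in the sequence C1, C2, C7, O8, S4, C9 and back to C1. The ring's one carbon-carbon double bond joins C1 and C2. C1 bears the aryl group, a benzene ring with a methoxy group on the carbon next to the point of attachment, and C2 bears one hydrogen. C7 and C9 are both methylene carbons: C7 is bonded to O8, and C9 is bonded to S4. S4 is a stereocentre as drawn, carrying O8, C9 and a doubly bonded oxygen outside the ring, which stays on S4 on both sides of the arrow.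

C9-C1 rises to a double bond, and C2-C7 rises to a double bond, while C1-C2 drops to a single bond. O8-S4 rises to a double bond. The organic product has lost the ring and is an open chain with two new terminal methylene groups, and the aryl group remains on C1. The other product is sulfur dioxide, in which S4 bears two doubly bonded oxygens and is no longer a stereocentre. The transition state is endo, and at the saddle point the reacting atoms form a ring of six atoms.

Electronic energies in the gas phase, barriers from the reactant at its lowest located minimum; both levels on geometries from B3LYP-D3(BJ)/def2-SVP. This step's barrier is 25.4 kcal/mol at M06-2X/def2-TZVP and 24.9 kcal/mol at ωB97M-V/def2-TZVP: it moves by -0.5 kcal/mol. The 78 steps of its class computed alike show -0.1 kcal/mol in the median for that change, eight of ten between -0.9 kcal/mol and +0.5 kcal/mol: this step lies inside that span. A small median move, -0.1 kcal/mol: on a next step of this class computed alike allow for 0.8 kcal/mol around the barrier at M06-2X/def2-TZVP with the median added: so near the sum came to the barrier at ωB97M-V/def2-TZVP in eight of ten or more of these steps. Tried on this step: 25.3 kcal/mol expected, 24.9 kcal/mol found at ωB97M-V/def2-TZVP: off by 0.4 kcal/mol, inside the allowance.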